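`Fc1c(F)c(F)c(/[CH:9]=[CH:8]/[CH2:4][O:1][C:6]#[N:5])c(F)c1F`

Notes on this one, groups first. C9 carries the aromatic ring, a benzene ring with fluorine on all five remaining positions, plus one hydrogen. C8 next to it carries one hydrogen and is joined to C9 by a double bond drawn trans, with the aromatic ring on one end and C4 on the other. C4 is a methylene carbon bonded to O1, and O1 is bonded to C6, the carbon of the cyano group, whose nitrogen is N5. No further substituent sits on C4 or C8. The reaction as drawn: `Fc1c(F)c(F)c(/[CH:9]=[CH:8]/[CH2:4][O:1][C:6]#[N:5])c(F)c1F>>Fc1c(F)c(F)c([C@@H:9]([N:5]=[C:6]=[O:1])[CH:8]=[CH2:4])c(F)c1F`. The step drawn here, read from left to right, is a [3,3]-sigmatropic rearrangement of an allylic cyanate or thiocyanate to an isocyanate or isothiocyanate. Now the atoms. The chain runs from C9 through C8 and C4 to O1, then C6, then N5, and its two ends, C9 and N5, are the atoms that get joined. N5-C9 forms, a new carbon-nitrogen bond, and O1-C4 breaks. In the allyl part, C8-C9 drops to a single bond and C4-C8 rises to a double bond. In the cyano part, N5-C6 drops from triple to double and C6-O1 rises to a double bond. At the saddle point the reacting atoms form a ring of six atoms: C9, C8, C4, O1, C6 and N5. In the product, C9 is a stereocentre bearing hydrogen, the aromatic ring, N5 and C8; C4 is now a terminal methylene end; and N5, C6 and O1 make up the isocyanate group. Gas phase, electronic energies, barriers from the reactant at its lowest located minimum; the geometries come from B3LYP-D3(BJ)/def2-SVP. Between B3LYP-D3(BJ)/def2-SVP and ωB97M-V/def2-TZVP this step's barrier moves by +5.1 kcal/mol: from 13.5 kcal/mol to 18.6 kcal/mol. Its class, 165 steps computed alike, has a median of +5.1 kcal/mol for that change, with eight of ten from +4.1 kcal/mol to +6.9 kcal/mol: this step lies inside that span. In eight of ten or more of these steps the class's median, added to the barrier at B3LYP-D3(BJ)/def2-SVP, gave the barrier at ωB97M-V/def2-TZVP to within 1.8 kcal/mol: on a next step of the class computed alike allow for that much. Tried on this step: 18.6 kcal/mol expected, 18.6 kcal/mol found at ωB97M-V/def2-TZVP: off by 0.0 kcal/mol, inside the allowance.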